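On the left of the board we have two molecules, a propyl chain ending in a primary amino group and a small cumulene, one carbon doubly bonded to two nitrogens that each carry a hydrogen.

`CC[CH2:4][NH2:5].N=[C:8]=[NH:1]>>[H]/[N:5]=[CH:4]/CC.[H]/N=[CH:8]/[NH2:1]`

Two hydrogens cross from the amine to the cumulene: C8-H4 forms, N1-H5 forms, C4-H4 breaks, N5-H5 breaks. In the computed path, where the path begins and where it ends, the molecules lie side by side in one complex.

Atom by atom, the IAO charge, at B3LYP-D3(BJ)/def2-SVP, in e at the reactant end of the path, then at the transition state, then at the product end: H4 0.07, 0.06, 0.09; C4 -0.11, 0.04, 0.08; N5 -0.56, -0.45, -0.42; H5 0.23, 0.26, 0.26; N1 -0.46, -0.54, -0.49; C8 0.35, 0.21, 0.14.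

C8 is the central carbon of the cumulene, held between its two nitrogens, and it is the atom that receives H4; the largest shift toward negative charge among the named atoms on the way to the transition state is C8's: 0.14 e. C4 is the methylene carbon of the propyl chain that sits next to the amino nitrogen N5, with the ethyl group on its other side; the largest shift toward positive charge among the named atoms on the way to the transition state is C4's: 0.15 e. Most of the shift in charge on the named atoms is done by the transition state.

Again reactant end, transition state, product end of the path: the Wiberg orders (IAO basis, at B3LYP-D3(BJ)/def2-SVP) of the bonds that change: C8-H4 0.00, 0.58, 0.92; N1-H5 0.02, 0.27, 0.84; C4-H4 0.94, 0.34, 0.00; N5-H5 0.91, 0.64, 0.07; C4-N5 1.03, 1.38, 1.96; N1-C8 1.95, 1.52, 1.23.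

We draw the six reacting atoms as one ring at the transition state, with H4 bridging the two carbons and H5 bridging the two nitrogens. H4 leaves the carbon next to the amino group, H5 arrives at an imine nitrogen of the cumulene, and of the bonds that form or break, C4-H4, which breaks, has come furthest at the transition state, 64% of its change in bond order, and N1-H5, which forms, least, 31%.

Reactant end of the path, transition state, product end: in that order, the sum of the Wiberg orders of the changing bonds that end at one atom: C8 (C8-H4 and N1-C8): 1.95, 2.10, 2.15, the transition state's neither the lowest nor the highest of the three by as much as 0.10; C4 (C4-H4 and C4-N5): 1.97, 1.72, 1.96, the transition state's the lowest of the three.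

For the two-hydrogen passage from the amine to the cumulene, the calculation gives a barrier in electronic energy above the separated molecules at ωB97M-V/def2-TZVP//B3LYP-D3(BJ)/def2-SVP in the gas phase that comes to 43.4 kcal/mol.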